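`C[N+:7](C)([C@@H:9](c1ccc(Br)cc1)[CH:1]=[CH2:6])[O-:3]`

Two bonds to track, one to make and one to break, C6-O3 and C9-N7, in this drawing: `C[N+:7](C)([C@@H:9](c1ccc(Br)cc1)[CH:1]=[CH2:6])[O-:3]>>C[N:7](C)[O:3][CH2:6]/[CH:1]=[CH:9]/c1ccc(Br)cc1`. As drawn, from left to right, this step is a [2,3]-Meisenheimer rearrangement of an allylic amine oxide. Reactant as drawn: N7 has four partners, namely two methyl groups, O3 and C9, and it carries a formal plus charge. O3 is bonded to N7 alone and carries a formal minus charge. C9 is a stereocentre with one hydrogen, a para-bromophenyl group, N7 and C1. C1 has one hydrogen and a double bond to C6, and C6 is the methylene end with two hydrogens. Now the changes. C6-O3 forms, joining that methylene end to the oxygen. C9-N7 breaks, taking the benzylic carbon off nitrogen. C6-C1 drops to a single bond. C1-C9 rises to a double bond. Product as drawn: N7 and O3 carry no formal charge, and O3 links N7 to C6. C9 now has one hydrogen, the aryl group and its double bond to C1, with C6 and the aryl group trans across that double bond. Every barrier here is an electronic energy at B3LYP-D3(BJ)/def2-SVP; nothing was optimised in a solvent model: the gas-phase geometries are kept, and the energy in such a model is computed on them as they are; barriers are heights above the reactant at its lowest located minimum. The barrier of this step is 6.2 kcal/mol in the gas phase, 8.3 kcal/mol in a conductor-like polarizable continuum model of acetonitrile: the change of medium shifts the barrier by +2.1 kcal/mol. In the class as counted, 45 steps, eight of ten shifts lie from +2.0 kcal/mol to +5.6 kcal/mol, around a median of +4.3 kcal/mol; this step is one of the counted; it lies within that span. If a further step of this class is in question, the class's rule gives that step's barrier in the conductor-like model of acetonitrile as the one in the gas phase plus 4.3 kcal/mol; the margin that goes with the estimate is 2.3 kcal/mol, the farthest that the span runs from its median; such a margin leaves the continuum model's own error aside; the margin of this class is larger than half of its median shift (2.3 kcal/mol against 4.3 kcal/mol): in eight of ten counted steps the barrier shifts the same way, by +2.0 kcal/mol at one end and +5.6 kcal/mol at the other. Carried out on this step, the rule gives 6.2 kcal/mol plus 4.3 kcal/mol, that is 10.5 kcal/mol; computed in the conductor-like model of acetonitrile, the barrier is 8.3 kcal/mol, a distance of 2.2 kcal/mol, inside the margin; with nothing added the gap would be 2.1 kcal/mol: on this step the rule does worse than leaving the barrier as it is. B3LYP-D3(BJ)/def2-SVP puts this step's gas-phase barrier too low: on the same geometries ωB97M-V/def2-TZVP gives 15.3 kcal/mol.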